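Which bonds have to be made and which broken in `O=C[C:8](/[CH:3]=[CH:5]/COC[CH:4]=[CH2:9])=[CH2:7]>>O=C[C:8]1=[CH:3][C@H:5]2COC[C@H:4]2[CH2:9][CH2:7]1`? C5-C4 and C7-C9 have to be made. Nothing has to be broken outright: C5-C3, C8-C7 and C4-C9 each drop to a single bond, and C3-C8 rises to a double bond.

The step drawn here, read from left to right, is an intramolecular Diels-Alder reaction.

What links the reacting ends? C5 and C4 are joined through a carbon, an oxygen and a second carbon, so C5-C4 closes a ring on that side as well. The product `O=C[C:8]1=[CH:3][C@H:5]2COC[C@H:4]2[CH2:9][CH2:7]1` carries a six-membered carbon ring fused to a five-membered ring holding that oxygen. The aldehyde group stays on C8.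

What does a barrier for this step rest on? On a level of theory, and a careful reader has to ask which. The saddle point and the minima on both sides were optimised at B3LYP-D3(BJ)/def2-SVP, and at the saddle point the ring fusion is cis. Every other level below is a single point on those geometries. How high is the barrier at the geometry's own level? What do the single points give? And what do they give for the reaction energy?

The setting, unless another is named: electronic energy, B3LYP-D3(BJ)/def2-SVP, the gas phase, with a barrier measured from the reactant at its lowest located minimum. On that footing the saddle point carries a barrier that comes to 17.9 kcal/mol above the reactant at its lowest located minimum, in electronic energy at B3LYP-D3(BJ)/def2-SVP in the gas phase. The single points come next, and each has to be asked on its own. The first of them brings a barrier that comes to 22.5 kcal/mol above the reactant at its lowest located minimum, in electronic energy at B3LYP/6-31G(d)//B3LYP-D3(BJ)/def2-SVP in the gas phase. The second brings a barrier that comes to 16.4 kcal/mol above the reactant at its lowest located minimum, in electronic energy at B3LYP-D3(BJ)/6-31G(d)//B3LYP-D3(BJ)/def2-SVP in the gas phase. The third brings a barrier that comes to 22.6 kcal/mol above the reactant at its lowest located minimum, in electronic energy at ωB97M-V/def2-TZVP//B3LYP-D3(BJ)/def2-SVP in the gas phase.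

Now the other end of the path. What energy separates the product from the reactant? The optimised structures themselves carry a reaction energy that comes to -40.6 kcal/mol between the reactant and the product, each at its lowest located minimum, in electronic energy at B3LYP-D3(BJ)/def2-SVP in the gas phase. The first single point brings a reaction energy that comes to -37.2 kcal/mol between the reactant and the product, each at its lowest located minimum, in electronic energy at B3LYP/6-31G(d)//B3LYP-D3(BJ)/def2-SVP in the gas phase. The second brings a reaction energy that comes to -41.6 kcal/mol between the reactant and the product, each at its lowest located minimum, in electronic energy at B3LYP-D3(BJ)/6-31G(d)//B3LYP-D3(BJ)/def2-SVP in the gas phase. The third brings a reaction energy that comes to -43.8 kcal/mol between the reactant and the product, each at its lowest located minimum, in electronic energy at ωB97M-V/def2-TZVP//B3LYP-D3(BJ)/def2-SVP in the gas phase.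

One question remains for the barrier: what separates each single-point value from the value at the geometry's own level? Taken in the same order, going from B3LYP-D3(BJ)/def2-SVP to B3LYP/6-31G(d)//B3LYP-D3(BJ)/def2-SVP, in electronic energy in the gas phase, raises the barrier, counted from the reactant at its lowest located minimum, by 4.6 kcal/mol. Next, going from B3LYP-D3(BJ)/def2-SVP to B3LYP-D3(BJ)/6-31G(d)//B3LYP-D3(BJ)/def2-SVP, in electronic energy in the gas phase, lowers the barrier, counted from the reactant at its lowest located minimum, by 1.5 kcal/mol. Finally, going from B3LYP-D3(BJ)/def2-SVP to ωB97M-V/def2-TZVP//B3LYP-D3(BJ)/def2-SVP, in electronic energy in the gas phase, raises the barrier, counted from the reactant at its lowest located minimum, by 4.7 kcal/mol.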